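`CCC(=O)[C:2]#[N+:5][N-:8]C.CN(C)[C:7]#[N:3]`

Notes on this step, for later. Keep the ring in view: at the transition state the reacting atoms form a ring of five atoms, with C2, N5 and N8 from one partner and C7 and N3 from the other. The reaction as drawn: `CCC(=O)[C:2]#[N+:5][N-:8]C.CN(C)[C:7]#[N:3]>>CCC(=O)[c:2]1[n:5][n:8](C)[c:7](N(C)C)[n:3]1`. The step drawn here, read from left to right, is a 1,3-dipolar cycloaddition of a nitrile imine to a cyano group.

Read the left side atom by atom. In `CCC(=O)[C:2]#[N+:5][N-:8]C`, C2 carries the carbonyl group of a propanoyl unit and is drawn with a triple bond to N5. N5 bears the formal plus charge; N8, next to it, bears the formal minus charge and a methyl group. In `CN(C)[C:7]#[N:3]`, C7 carries the dimethylamino group and is drawn with a triple bond to N3. Neither partner contains a ring. On the right, `CCC(=O)[c:2]1[n:3][c:7](N(C)C)[n:8](C)[n:5]1` has a five-membered ring of three nitrogens and two carbons, with no formal charges left. The carbonyl group stays on C2, the methyl group stays on N8 and the dimethylamino group stays on C7.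

Two bonds form: C2-N3 and N8-C7. No bond breaks as drawn. C2-N5 and N3-C7 go from drawn triple bonds to ring bonds, and N5-N8 stands in the new ring as well. So C2 ends up bonded to N5, N3 and the carbonyl carbon, and C7 to N3, N8 and the amino nitrogen.

For tracking the bonds, by bond order is meant the Wiberg bond order in the IAO basis, by charge the IAO charge. For the energies, what follows is electronic energy at B3LYP-D3(BJ)/def2-SVP in the gas phase, with each barrier counted from the complex of the two partners, wherever nothing else is named.

How high is the transition state? The climb comes out as a barrier of 9.9 kcal/mol above the complex of the two partners, in electronic energy at B3LYP-D3(BJ)/def2-SVP in the gas phase. Beside that stands a barrier of 11.9 kcal/mol above the complex of the two partners, in electronic energy at ωB97M-V/def2-TZVP//B3LYP-D3(BJ)/def2-SVP in the gas phase.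

Where on the path does the transition state lie? The transition state is reached at 19% of the stretch of the path in which the bonds change. Judged by how far the bond changes have come at the transition state, 16% on average (under 40% early, over 60% late), the transition state is early; the per cent of the stretch says where it lies on the way, which is another measure.

Do the two new bonds change together or one after the other? Along the path C2-N3 changes before N8-C7. The path runs in two stages through a single transition state, with no minimum between them.

To see this in the atoms, look at the pairs C2, N3 and N8, C7: once 25% of the stretch of the path in which the bonds change lies behind, the electronic energy at B3LYP-D3(BJ)/def2-SVP in the gas phase has come to 8.9 kcal/mol above the complex of the two partners; C2-N3 measures 1.86 Å (bond order 0.47), N8-C7 measures 2.63 Å (0.11). Now take C2-N3 alone: C2-N3 has made half of its change by 31% of the stretch of the path in which the bonds change. The other new bond is still to trace: N8-C7 has made half of its change by 76% of that stretch.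

Back to both pairs of atoms: once 99% of the stretch of the path in which the bonds change lies behind, the electronic energy at B3LYP-D3(BJ)/def2-SVP in the gas phase has come to 50.8 kcal/mol below the complex of the two partners; C2-N3 measures 1.37 Å (bond order 1.25), N8-C7 measures 1.52 Å (1.08).

The path goes on beyond the point at 99% of that stretch: the energy there is still 22.4 kcal/mol above the minimum at the product end of the path. The calculation gives a reaction energy of -73.2 kcal/mol between the minima at the two ends of the path, in electronic energy at B3LYP-D3(BJ)/def2-SVP in the gas phase.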